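The forecaster reasoned that a highly reactive three-atom chain should close both of its ends onto a triple bond. Let us put the two molecules on the board and keep them in view. Partner A is `[CH:7]#[N+:2][S-:4]`, which bears N2, S4 and C7, and partner B is `[CH:8]#[C:9]C`, which bears C8 and C9. Partner A is drawn as a chain of three atoms: C7 carries one hydrogen and a triple bond to N2, and N2 is bonded to S4, with a formal plus on N2 and a formal minus on S4. Partner B is drawn with a triple bond between C8 and C9, a hydrogen on C8 and a methyl group on C9. The product is drawn as a five-membered ring. We can read off the board which new bonds it needs: C7-C8 forms, and S4-C9 forms. That puts the methyl group on the ring carbon bonded to sulfur.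

Now we stay with the forecaster for a moment, still with no computed number in hand. The forecaster reasoned that the electronic part of the climb should be the minor part, since partner A should be highly reactive. It argued that the main cost in free energy should be the entropy lost when two molecules come together. From those two parts the forecaster inferred a figure for the free energy barrier. For the geometry the forecaster reasoned that sulfur forms long bonds, so S4-C9 should still be a long contact at the transition state. C7-C8 should be the tighter of the two contacts, in the forecaster's view. The forecaster thought that a reactive partner A and a strongly exothermic ring closure should give a reactant-like transition state. It pictured the new bonds as still long at that point.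

Let us now open the calculation and take one question at a time, starting with the shape of the path. The path runs in one stage, and the saddle point on it has a single imaginary frequency of 395i cm-1. Of the stretching of the two forming bonds in the imaginary mode, C7-C8 makes up 86%, and of the stretching of the two forming bonds in the imaginary mode, S4-C9 makes up 14%.

With that mode on the board, we measure the carbon pair. The path ends with a C7-C8 distance of 1.43 Å at the product end of the path, and the saddle point has a C7-C8 distance of 2.23 Å at the transition state. The forecast of 2.25 Å for C7-C8 came out 0.02 Å too long, which counts as a hit. On the sulfur side, the optimised structures give an S4-C9 distance of 1.74 Å at the product end of the path and an S4-C9 distance of 2.98 Å at the transition state. The forecast of 2.60 Å for S4-C9 came out 0.38 Å too short.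

Now for the electrons. Bond orders are Wiberg bond orders in the IAO basis and charges are IAO charges, at B3LYP-D3(BJ)/def2-SVP. The two new contacts carry C7-C8 with a bond order of 0.26 at the transition state and S4-C9 with a bond order of 0.18. The bonds that the partners bring with them stand at C7-N2 with a bond order of 2.26 and C8-C9 with a bond order of 2.63. On a percentage scale, C7-C8 has made 20% of its change in bond order, and S4-C9 has made 15% of its change in bond order. On average the two forming bonds stand at 18% of their change in bond order. The blind forecast that the transition state would be early holds: the saddle point is early.

We can also follow the charge on the two atoms of the sulfur contact, each beside its reactant value. S4 carries -0.09 e on S4 at the reactant end of the path and then -0.02 e on S4 at the transition state. C9 carries -0.01 e on C9 at the reactant end of the path and then 0.01 e on C9 at the transition state. Counted per molecule, we have a net charge of -0.02 e on partner A at the transition state and a net charge of 0.02 e on partner B at the transition state.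

Next, the frontier orbitals. Partner A has the HOMO of partner A at -6.3 eV at B3LYP-D3(BJ)/def2-SVP and the LUMO of partner A at -0.7 eV at B3LYP-D3(BJ)/def2-SVP. Partner B has the HOMO of partner B at -7.3 eV at B3LYP-D3(BJ)/def2-SVP and the LUMO of partner B at 1.3 eV at B3LYP-D3(BJ)/def2-SVP. The gap from the HOMO of partner A to the LUMO of partner B at B3LYP-D3(BJ)/def2-SVP, 7.5 eV, is larger than the gap from the HOMO of partner B to the LUMO of partner A at B3LYP-D3(BJ)/def2-SVP, 6.7 eV.

That brings us to energy. What follows is free energy (low modes after Grimme, 1 M) at ωB97M-V/def2-TZVP on geometries from B3LYP-D3(BJ)/def2-SVP in the gas phase wherever nothing else is named, with each barrier counted from the separated molecules. We begin with what each molecule pays in shape. Partner A pays an electronic distortion energy of partner A of 11.2 kcal/mol at B3LYP-D3(BJ)/def2-SVP in the gas phase. Partner B pays an electronic distortion energy of partner B of 6.3 kcal/mol at B3LYP-D3(BJ)/def2-SVP in the gas phase. Between them the calculation finds an electronic interaction energy of -10.4 kcal/mol between the two distorted partners at the transition state at B3LYP-D3(BJ)/def2-SVP in the gas phase. On the electronic side of the ledger, the saddle point sits at a 7.0 kcal/mol barrier in electronic energy above the separated molecules at B3LYP-D3(BJ)/def2-SVP in the gas phase. For the whole step we write down a reaction energy in free energy (low modes after Grimme, 1 M) between the separate, relaxed molecules of the two sides at ωB97M-V/def2-TZVP//B3LYP-D3(BJ)/def2-SVP in the gas phase that comes to -74.2 kcal/mol. And the quantity the board has waited for is a 20.2 kcal/mol barrier in free energy (low modes after Grimme, 1 M) above the separated molecules at ωB97M-V/def2-TZVP//B3LYP-D3(BJ)/def2-SVP in the gas phase. The blind forecast of 22.0 kcal/mol for the barrier in free energy (low modes after Grimme, 1 M) above the separated molecules at ωB97M-V/def2-TZVP//B3LYP-D3(BJ)/def2-SVP in the gas phase came out 1.8 kcal/mol too high, which counts as a hit.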